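Bonds to track in `Clc1ccc(C[C:4]#[CH:8])cc1.C1CO[BH:2]O1>>Clc1ccc(C/[CH:4]=[CH:8]/[B:2]2OCCO2)cc1`: C8-B2 forms, C4-H2 forms, B2-H2 breaks. As drawn, from left to right, this step is a hydroboration of an alkyne by a free monomeric borane, boron and hydrogen adding to one side over four centres. The borane is a five-membered ring of boron, two oxygens and two carbons. In the product B2 is bonded to the terminal carbon C8, and the former H2 is bonded to C4, the carbon that carries the methylene link to the chlorophenyl ring.

How high is the saddle point of this step? Does that height stay put when the kind of energy changes? And which zero is it counted from, the two molecules apart or the complex they form?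

For these notes: unless something else is named, an energy here is an electronic energy at ωB97M-V/def2-TZVP on geometries from B3LYP-D3(BJ)/def2-SVP in the gas phase and a barrier is counted from the separated molecules. Bare electronic energy comes first, and the saddle point carries a 32.2 kcal/mol barrier in electronic energy above the separated molecules at ωB97M-V/def2-TZVP//B3LYP-D3(BJ)/def2-SVP in the gas phase.

Next on the ladder is the zero-point term. With it the step has a 32.2 kcal/mol barrier in electronic energy with zero-point energy above the separated molecules at ωB97M-V/def2-TZVP//B3LYP-D3(BJ)/def2-SVP in the gas phase. At B3LYP-D3(BJ)/def2-SVP in the gas phase, electronic energy with zero-point energy in place of electronic energy moves the barrier, counted from the separated molecules, by 0.0 kcal/mol: the two values count as about the same.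

Now enthalpy. The enthalpy of activation is the enthalpy of the saddle point minus that of the starting point: electronic energy plus the zero-point and thermal terms and the pressure-volume term. The calculation has a 31.7 kcal/mol barrier in enthalpy above the separated molecules at ωB97M-V/def2-TZVP//B3LYP-D3(BJ)/def2-SVP in the gas phase. At B3LYP-D3(BJ)/def2-SVP in the gas phase, enthalpy in place of electronic energy moves the barrier, counted from the separated molecules, by 0.5 kcal/mol: the two values count as about the same.

Free energy comes next, and it brings two choices of its own: how the low modes are treated and which standard state applies. The plain version comes to a 44.8 kcal/mol barrier in free energy (harmonic, 1 atm) above the separated molecules at ωB97M-V/def2-TZVP//B3LYP-D3(BJ)/def2-SVP in the gas phase. At B3LYP-D3(BJ)/def2-SVP in the gas phase, free energy (harmonic, 1 atm) in place of electronic energy raises the barrier, counted from the separated molecules, by 12.6 kcal/mol. Swapping the low-mode treatment gives a 45.4 kcal/mol barrier in free energy (low modes after Grimme, 1 atm) above the separated molecules at ωB97M-V/def2-TZVP//B3LYP-D3(BJ)/def2-SVP in the gas phase.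

The standard state is the last switch on the ladder. The harmonic route now has a 42.9 kcal/mol barrier in free energy (harmonic, 1 M) above the separated molecules at ωB97M-V/def2-TZVP//B3LYP-D3(BJ)/def2-SVP in the gas phase. The Grimme route has a 43.5 kcal/mol barrier in free energy (low modes after Grimme, 1 M) above the separated molecules at ωB97M-V/def2-TZVP//B3LYP-D3(BJ)/def2-SVP in the gas phase.

All of that counts from the separated molecules. Back on the bottom rung, the step has a 38.8 kcal/mol barrier in electronic energy above the complex of the two partners at ωB97M-V/def2-TZVP//B3LYP-D3(BJ)/def2-SVP in the gas phase. The enthalpy counterpart is a 36.9 kcal/mol barrier in enthalpy above the complex of the two partners at ωB97M-V/def2-TZVP//B3LYP-D3(BJ)/def2-SVP in the gas phase. The free-energy counterpart is a 39.6 kcal/mol barrier in free energy (harmonic, 1 atm) above the complex of the two partners at ωB97M-V/def2-TZVP//B3LYP-D3(BJ)/def2-SVP in the gas phase.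

The gap between the two zeros deserves its own line. Counted from the complex of the two partners the barrier in electronic energy at B3LYP-D3(BJ)/def2-SVP in the gas phase is 8.4 kcal/mol higher than counted from the separated molecules. One caution: in a basis of this size each partner borrows the other's basis functions once the two are close, which lowers the complex and the transition state by a few kcal/mol against the separated molecules (basis-set superposition).

Last, where the step leads: `Clc1ccc(C/C=C/B2OCCO2)cc1`. The path has a -45.0 kcal/mol reaction energy in electronic energy between the minima at the two ends of the path at B3LYP-D3(BJ)/def2-SVP in the gas phase. The step has a -43.2 kcal/mol reaction energy in electronic energy between the minima at the two ends of the path at ωB97M-V/def2-TZVP//B3LYP-D3(BJ)/def2-SVP in the gas phase.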